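I start with what is drawn. One partner is `N#C[C:2]#[N+:8][O-:7]`. C2 carries a cyano group and is triply bonded to N8. N8 has a formal positive charge, and O7 beside it has a formal negative charge. The three atoms C2, N8 and O7 stand in a row, and O7 is an end atom with nothing else attached.

The other partner is `C/[CH:5]=[CH:9]\C#N`. C5 carries a methyl group and one hydrogen. C9 carries a cyano group and one hydrogen. A double bond joins C5 and C9. The methyl group and the cyano group stand on the same side of that double bond.

Now the product, `C[C@@H:5]1[O:7][N:8]=[C:2](C#N)[C@@H:9]1C#N`. I trace the ring: C5, O7, N8, C2, C9, and back to C5. That is a ring of five atoms. The methyl group is still on C5. One cyano group is still on C9, the other still on C2. Both C5 and C9 are now stereocentres.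

I list the changes in the bonds. C2-C9 forms. O7-C5 forms. C2-N8 is drawn triple on the left and double on the right. C9-C5 drops to a single bond. The formal charges on N8 and O7 are gone in the product. I commit to that list: two new bonds, no bond broken outright.

What is open? Where on the path does the transition state lie? How high is it? How long are the two new contacts at given points, and what are their bond orders there? Does the path run through in one go?

I need conventions. For the energies, barriers are counted from the complex of the two partners; unless something else is named they are given in electronic energy, in the gas phase, at B3LYP-D3(BJ)/def2-SVP. For the bonds, by bond order is meant the Wiberg bond order in the IAO basis.

I go to a point on the reactant side and look at the two gaps, carbon to carbon and oxygen to carbon. There, 23% into the stretch of the path in which the bonds change, the electronic energy at B3LYP-D3(BJ)/def2-SVP in the gas phase stands at 16.5 kcal/mol above the complex of the two partners; C2-C9 is 2.36 Å long (bond order 0.17), O7-C5 is 2.34 Å long (0.16).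

Next question: where is the top? In the calculation, the transition state comes at 34% of the stretch of the path in which the bonds change. By the computed bond changes, judged by how far the bond changes have come, the transition state is early.

Then the height. At the saddle point I find a barrier in electronic energy above the complex of the two partners at B3LYP-D3(BJ)/def2-SVP in the gas phase that comes to 17.6 kcal/mol. The same geometries give a barrier in electronic energy above the complex of the two partners at ωB97M-V/def2-TZVP//B3LYP-D3(BJ)/def2-SVP in the gas phase that comes to 19.4 kcal/mol.

How far along does each new bond reach its midpoint? For the carbon-carbon contact, C2-C9 is half changed at 48% of the stretch of the path in which the bonds change. For the oxygen-carbon contact, O7-C5 is half changed at 53% of that stretch.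

Is there a stop anywhere between? As for the overall form, the path runs in one stage.

Now I move to the product side. I look again at the same two distances, and at where the energy stands against the starting complex. On that side, 73% into the stretch of the path in which the bonds change, the electronic energy at B3LYP-D3(BJ)/def2-SVP in the gas phase stands at 2.1 kcal/mol below the complex of the two partners; C2-C9 is 1.78 Å long (bond order 0.78), O7-C5 is 1.90 Å long (0.64).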